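`C=[C:4]1C[CH:3]1[C:6](N)=[O:1]`
`C=[C:4]1C[CH:3]1[C:6](=O)[NH2:8]`

Let us draw the ring of atoms in which the bonds change, once for each channel. In channel 1 it is a ring of four reacting atoms: O1, C6, C3 and C4. In channel 2 it is again four atoms, with N8 in the place of O1: N8, C6, C3 and C4. The reactant is the same molecule both times, `C=[C:4]1C[CH:3]1[C:6](N)=[O:1]`, a three-membered carbon ring that bears an exocyclic methylene group on C4 and a primary amide group on C3.

Here is the fork. Channel 1 reads `C=[C:4]1C[CH:3]1[C:6](N)=[O:1]>>C=[C:4]1C[CH:3]=[C:6](N)[O:1]1`. C4-C3 breaks and C4-O1 forms, and the product `C=[C:4]1C[CH:3]=[C:6](N)[O:1]1` is a five-membered ring that holds the oxygen. In the drawn structures C6-C3 rises to a double bond and C6-O1 drops to a single bond. Channel 2 reads `C=[C:4]1C[CH:3]1[C:6](=O)[NH2:8]>>C=[C:4](C[CH:3]=[C:6]=O)[NH2:8]`. The same ring bond, written C3-C4 there, breaks, C6-N8 breaks as well, and C4-N8 forms. The amino group stands on C4 in the open-chain product `C=[C:4]([NH2:8])C[CH:3]=[C:6]=O`, and C3-C6 rises to a double bond.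

So both channels open the small ring at the same bond, and they differ in which atom of the amide group binds to C4. What do we want to know? How long are the changing bonds at each saddle point? How high is each barrier? And what does C4 carry in each case?

We take the geometries in turn. The saddle point of channel 1 shows C4-O1 at 2.17 Å and C4-C3 at 2.09 Å at the transition state of channel 1. For channel 2 the optimised structure has C4-N8 at 2.02 Å and C3-C4 at 1.98 Å and C6-N8 at 1.50 Å at the transition state of channel 2.

A word on the bookkeeping for what comes next: the bond orders are of Wiberg's kind, in the IAO basis and the charges are IAO charges, at B3LYP-D3(BJ)/def2-SVP on the data set's geometries. On the two bonds at C4 in the oxygen channel: at the transition state of channel 1, C4-O1 is less advanced than C4-C3. On where the saddle points lie, the calculation finds that the transition state is central in both channels.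

Now the energies, and for these energies are given in electronic energy at B3LYP-D3/TZVP in the gas phase, unless something else is named, and a barrier is counted from the reactant as the data set optimised it on its own. The energies are the RGD1 data set's own, at B3LYP-D3/TZVP; the set assigned each saddle point to its reaction with a trained classifier and reports no path followed from any of them at a DFT level; bond orders and charges are ours, at B3LYP-D3(BJ)/def2-SVP on the data set's geometries. For the barriers we get this: from channel 1 to channel 2 the barrier in electronic energy at B3LYP-D3/TZVP in the gas phase (above the reactant as the data set optimised it on its own) goes up by 8.5 kcal/mol, from 53.6 kcal/mol to 62.1 kcal/mol. In the computed numbers channel 1 has the lower barrier of the two channels told here. Across the two product sides, the reaction energy in electronic energy at B3LYP-D3/TZVP in the gas phase (between the molecules of the two sides, each as the data set optimised it on its own) on channel 2, 0.3 kcal/mol, is higher than that on channel 1, -2.5 kcal/mol.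

What sets the two saddle points apart in their charges? We look at the two carbons of the opening ring bond. At the carbon that takes up the new atom, the charge on C4 at the transition state of channel 1, 0.22 e, is more positive than that at the transition state of channel 2, 0.17 e. At its former ring neighbour, the charge on C3 at the transition state of channel 2, -0.28 e, is more positive than that at the transition state of channel 1, -0.34 e. The incoming atoms themselves carry -0.53 e on O1 at the transition state of channel 1 and -0.46 e on N8 at the transition state of channel 2.

Does the charge on C4 go along with the barrier in this pair? In this pair the lower barrier in electronic energy at B3LYP-D3/TZVP in the gas phase goes with the more positive charge on C4 at the transition state.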